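`Clc1ccc([Se@@:1]([CH2:9][CH3:2])=[O:6])cc1`

The bond H2-O6 has to form in the reaction `Clc1ccc([Se@@:1]([CH2:9][CH3:2])=[O:6])cc1>>[CH2:2]=[CH2:9].Clc1ccc([Se:1][OH:6])cc1`. The bonds H2-C2 and C9-Se1 have to break. The step drawn here, read from left to right, is a selenoxide syn elimination. The reactant, `Clc1ccc([Se@@:1]([CH2:9][CH3:2])=[O:6])cc1`, is a single neutral molecule, and no second reagent is drawn. Its selenium atom, Se1, bears three groups: a para-chlorophenyl ring, an ethyl group and the oxygen O6, which is drawn with a double bond to selenium. The drawing specifies the configuration at Se1, and the three groups on it are all different. The ethyl group is joined to selenium through its methylene carbon C9, which carries two hydrogens. Next to C9 stands the methyl carbon C2, which carries H2 and two further hydrogens. O6 bears no hydrogen in the reactant and has selenium as its one neighbour. The chain of drawn bonds therefore runs from O6 through Se1 and C9 to C2 and on to H2, and the atoms of this chain are the reacting atoms. The para-chlorophenyl ring stays attached to Se1, and its chlorine stays in place opposite selenium on the ring. One molecule gives two neutral ones, `[CH2:2]=[CH2:9]` and `[OH:6][Se:1]c1ccc(Cl)cc1`. In ethene, C2-C9 rises to a double bond, and each of these carbons bears two hydrogens. In the selenium product, the new bond H2-O6 makes a hydroxy group, drawn with a single link to selenium, and selenium bears that group and the ring. Counted from the reactant at its lowest located minimum: electronic energies, gas phase, geometries from B3LYP-D3(BJ)/def2-SVP throughout. This step's barrier reads 18.9 kcal/mol at B3LYP-D3(BJ)/def2-SVP and 21.7 kcal/mol at B3LYP-D3(BJ)/def2-TZVP, a move by +2.8 kcal/mol. Eight of ten of the 57 steps of its class computed alike show a move between +1.7 kcal/mol and +3.2 kcal/mol, with a median of +2.6 kcal/mol: this step lies inside that span. In eight of ten or more of these steps the class's median, added to the barrier at B3LYP-D3(BJ)/def2-SVP, gave the barrier at B3LYP-D3(BJ)/def2-TZVP to within 0.9 kcal/mol: on a next step of the class computed alike allow for that much. For this step the sum is 21.5 kcal/mol and the barrier at B3LYP-D3(BJ)/def2-TZVP 21.7 kcal/mol: 0.2 kcal/mol apart, within the allowance; taken as it is, the barrier at B3LYP-D3(BJ)/def2-SVP misses that at B3LYP-D3(BJ)/def2-TZVP by 2.8 kcal/mol; this step is itself among the 57 steps counted.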